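On seeing `FC(F)(F)c1cc[c:7]([C:3](=[O:2])[N-:9][Cl:6])cc1>>FC(F)(F)c1cc[c:7]([N:9]=[C:3]=[O:2])cc1.[Cl-:6]`, the forecaster thought first of a nitrogen that carries a negative charge and a chlorine leaving group. As drawn, from left to right, this step is a Hofmann rearrangement of an N-haloamide anion to an isocyanate and a halide ion. In the drawing, C3 carries O2, N9 and the ring carbon C7, Cl6 sits on N9, and the trifluoromethyl group stands para to C7. Two bonds break, C7-C3 and N9-Cl6, and one forms, C7-N9, while C3-N9 rises to a double bond.

The forecaster reasoned that the nitrogen would become electron-deficient as N9-Cl6 stretched, and that C7 would migrate from C3 to N9. All of this was expected to happen in one concerted motion. The migrating aryl group should bridge C3 and N9 roughly symmetrically at the transition state. Both bonds to C7 should therefore be extended and close to each other in length. The forecaster judged that the forming bond would be the longer of the two, since the aryl carbon would not yet have committed.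

For the barrier, two considerations were weighed. The trifluoromethyl group was thought to withdraw electrons from the ring. An electron-poor ring should migrate more reluctantly than a plain phenyl ring, and that should raise the barrier. The forecaster argued that the anionic reactant, the well stabilised chloride and the intramolecular migration would hold the barrier in check. The forecaster concluded that the transition state would lie centrally, because bonds would be made and broken in one motion and the product would lie strongly downhill.

The discussion now turns to a single computed path and its two ends. The calculation locates a saddle point with a single imaginary frequency of 476i cm-1. The migrating carbon begins from a C7-C3 distance of 1.53 Å at the reactant end of the path. The saddle point has a C7-C3 distance of 1.62 Å at the transition state. The forecast of 1.92 Å for C7-C3 was 0.30 Å too long. The new bond to nitrogen comes next, with a C7-N9 distance of 1.94 Å. The forecast of 2.05 Å for C7-N9 was 0.11 Å too long, which counts as a hit. C7-C3 and C7-N9 differ more in length than forecast, however, so the bridge is less symmetrical than the forecaster expected. The isocyanate has a C7-N9 distance of 1.39 Å at the product end of the path. The bond to the leaving atom begins from an N9-Cl6 distance of 1.79 Å at the reactant end of the path, and the saddle point has an N9-Cl6 distance of 2.42 Å at the transition state.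

How high does this saddle point stand? What follows is electronic energy at ωB97M-V/def2-TZVP on geometries from B3LYP-D3(BJ)/ma-def2-SVP (with p functions on hydrogen) in a conductor-like polarizable continuum model of water wherever nothing else is named, with each barrier counted from the minimum at the reactant end of the path; the geometries were optimised in that medium too. The calculation gives a 23.5 kcal/mol barrier in electronic energy above the minimum at the reactant end of the path at ωB97M-V/def2-TZVP//B3LYP-D3(BJ)/ma-def2-SVP (with p functions on hydrogen) in a conductor-like polarizable continuum model of water. The blind forecast of 24.0 kcal/mol for the barrier in electronic energy above the minimum at the reactant end of the path at ωB97M-V/def2-TZVP//B3LYP-D3(BJ)/ma-def2-SVP (with p functions on hydrogen) in a conductor-like polarizable continuum model of water was 0.5 kcal/mol too high, which counts as a hit. For the whole step there is a -37.6 kcal/mol reaction energy in electronic energy between the minima at the two ends of the path at ωB97M-V/def2-TZVP//B3LYP-D3(BJ)/ma-def2-SVP (with p functions on hydrogen) in a conductor-like polarizable continuum model of water.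

What remains is the electronic picture of the transition state, bond by bond. Charges are IAO charges and bond orders are Wiberg bond orders in the IAO basis, at B3LYP-D3(BJ)/ma-def2-SVP (with p functions on hydrogen). Around the migrating carbon stand C7-N9 with a bond order of 0.34 at the transition state and C7-C3 with a bond order of 0.66. The carbon of the isocyanate unit carries C3-N9 with a bond order of 1.65 and O2-C3 with a bond order of 1.59. For the two breaking bonds, the bond order of N9-Cl6 at the transition state, 0.32, is smaller than that of C7-C3, 0.66.

The charges on the departing atom appear as Cl6 with a charge of -0.10 e at the reactant end of the path and then Cl6 with a charge of -0.71 e at the transition state. The nitrogen it leaves shows N9 with a charge of -0.53 e at the reactant end of the path and then N9 with a charge of -0.33 e at the transition state. The carbon that gives up the ring shows C3 with a charge of 0.37 e at the reactant end of the path and then C3 with a charge of 0.43 e at the transition state.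

The motion across the saddle point offers a further view. In the imaginary mode, N9-Cl6 makes up 47% of the stretching of the three forming and breaking bonds in the imaginary mode, and C7-N9 makes up 45% of the stretching of the three forming and breaking bonds in the imaginary mode. C7-C3 makes up 8% of the stretching of the three forming and breaking bonds in the imaginary mode.

Progress along each bond is the last measure to consider. C7-N9 has covered 31% of the way to its product bond order at the transition state, and C7-C3 has covered 31% of the way to its product bond order. N9-Cl6 has covered 66% of the way to its product bond order. At the transition state, C7-C3 and C7-N9 are about equally far along. Along the path C7-N9 lags behind N9-Cl6, and along the path N9-Cl6 changes before C7-C3. Along the path the bonds change in one stage, with a synchronicity of 0.73 at the transition state. On average the three forming and breaking bonds stand at 43% of their change in bond order at the transition state. The blind forecast that the transition state would be central holds: the saddle point is central.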